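`FC(F)(F)C(F)(F)[C:6]([CH2:2][O:4][CH:3]=[CH2:7])=[CH2:9]`

Let us begin with the bonds, and you can follow them by their labels. C7-C9 forms, and O4-C2 breaks. Those are the only bond made and the only bond broken. Around them, C3-O4 rises to a double bond, and so does C2-C6. C7-C3 drops to a single bond, and C6-C9 does likewise. The reactant is `FC(F)(F)C(F)(F)[C:6]([CH2:2][O:4][CH:3]=[CH2:7])=[CH2:9]`, in which O4 links the methylene C2 to the vinyl carbon C3. The product is `FC(F)(F)C(F)(F)[C:6](=[CH2:2])[CH2:9][CH2:7][CH:3]=[O:4]`, in which O4 has become the oxygen of an aldehyde. Where does the pentafluoroethyl group sit? On C6, in reactant and product alike.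

What does the saddle point look like? The reacting atoms form a ring of six atoms there, in a chair shape. Count them with me: C2, O4, C3, C7, C9 and C6.

Now you need an energy, and an energy needs a convention. Here energies are given in electronic energy at B3LYP-D3(BJ)/def2-SVP in the gas phase, unless something else is named, and a barrier is counted from the reactant at its lowest located minimum. The saddle point and the minima on both sides were optimised at that level, and every other level is a single point on those structures.

How high is the climb at the geometry's own level? The calculation finds a barrier of 26.9 kcal/mol in electronic energy above the reactant at its lowest located minimum at B3LYP-D3(BJ)/def2-SVP in the gas phase. And what lies on the product side? Computed, it is a reaction energy of -18.6 kcal/mol in electronic energy between the separate, relaxed molecules of the two sides at B3LYP-D3(BJ)/def2-SVP in the gas phase.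

What happens to the number when you keep the structures and change the level? Take the other basis set with the same functional to start with: going from B3LYP-D3(BJ)/def2-SVP to B3LYP-D3(BJ)/6-31G(d)//B3LYP-D3(BJ)/def2-SVP, in electronic energy in the gas phase, lowers the barrier, counted from the reactant at its lowest located minimum, by 2.4 kcal/mol. The product side there shows a reaction energy of -19.6 kcal/mol in electronic energy between the separate, relaxed molecules of the two sides at B3LYP-D3(BJ)/6-31G(d)//B3LYP-D3(BJ)/def2-SVP in the gas phase.

Next comes another functional with the original basis set: going from B3LYP-D3(BJ)/def2-SVP to PBE0-D3(BJ)/def2-SVP//B3LYP-D3(BJ)/def2-SVP, in electronic energy in the gas phase, raises the barrier, counted from the reactant at its lowest located minimum, by 1.9 kcal/mol.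

Then the third functional, in two basis sets. For one of them, going from B3LYP-D3(BJ)/def2-SVP to M06-2X/6-31G(d)//B3LYP-D3(BJ)/def2-SVP, in electronic energy in the gas phase, raises the barrier, counted from the reactant at its lowest located minimum, by 3.8 kcal/mol. For the other, going from B3LYP-D3(BJ)/def2-SVP to M06-2X/6-311+G(d,p)//B3LYP-D3(BJ)/def2-SVP, in electronic energy in the gas phase, raises the barrier, counted from the reactant at its lowest located minimum, by 4.0 kcal/mol.

Which barrier belongs to which level, then? Side by side for your notes: keeping the structures of the saddle point and of the minima on both sides as B3LYP-D3(BJ)/def2-SVP gave them, the barrier in electronic energy above the reactant at its lowest located minimum in the gas phase is 26.9 kcal/mol at B3LYP-D3(BJ)/def2-SVP, 24.6 kcal/mol at B3LYP-D3(BJ)/6-31G(d), 31.0 kcal/mol at M06-2X/6-311+G(d,p), 30.7 kcal/mol at M06-2X/6-31G(d) and 28.9 kcal/mol at PBE0-D3(BJ)/def2-SVP.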